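Isopropyl member: `CC(C)[C:2]1=[C:4](C(F)(F)F)[CH2:3][N:5]=[N:8][CH2:7]1>>CC(C)[C:2]([C:4](C(F)(F)F)=[CH2:3])=[CH2:7].[N:5]#[N:8]`

Isopropoxy member: `CC(C)O[C:2]1=[C:4](C(F)(F)F)[CH2:3][N:5]=[N:8][CH2:7]1>>CC(C)O[C:2]([C:4](C(F)(F)F)=[CH2:3])=[CH2:7].[N:5]#[N:8]`

The two reactions shown share their class: either one, taken from left to right as drawn, is a retro-Diels-Alder loss of dinitrogen from a 3,6-dihydropyridazine to a diene.

Same core in the isopropyl member and the isopropoxy member: the left-hand side is one molecule, a six-membered ring with two neighbouring nitrogens in it. Ring sequence: C2, C4, C3, N5, N8, C7, and back to C2, with double bonds at C4-C2 and N8-N5 and a trifluoromethyl group on C4. The right-hand side is two molecules in each member: an open-chain diene with C3 and C7 as its methylene ends, and dinitrogen made of N5 and N8. For both members, C3-N5 breaks and C7-N8 breaks, and the ring is gone. C3-C4 and C2-C7 are double bonds on the right-hand side, single on the left. N8-N5 is a triple bond on the right-hand side. C4-C2 drops to a single bond, the link between the two diene double bonds.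

The changed group sits on C2 on both sides: an isopropyl group bonded through carbon in the isopropyl member, an isopropoxy group bonded through its oxygen in the isopropoxy member. So it stands on an atom whose bonds to C4 and C7 change order. The bonds that break lie further off: C7-N8 starts at a neighbour of C2, and C3-N5 starts at a neighbour of C4.

One definition serves both members: right-hand side less left-hand side, taken between the separate, relaxed molecules of the two sides; which member has the lower, that is the more negative, reaction energy is said only for differences above 1.0 kcal/mol; the level B3LYP-D3(BJ)/def2-SVP and the gas phase are common to the four reaction energies; structures are not part of the comparison: reactants and products are those of B3LYP-D3(BJ)/def2-SVP, and so are the harmonic frequencies; free energy is meant at 298.15 K, with each molecule as an ideal gas at 1 atm; where one molecule becomes two, vibration is traded for the free motion of a further molecule, and the entropy so gained puts the reaction energy in free energy below the electronic one.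

In electronic energy the isopropyl member shows a reaction energy of -27.9 kcal/mol, the isopropoxy member one of -32.5 kcal/mol: a difference of 4.6 kcal/mol, and the isopropoxy member lies lower.

For the reaction energy in free energy the calculation returns -42.1 kcal/mol for the isopropyl member and -46.1 kcal/mol for the isopropoxy member: the isopropoxy member is lower in reaction energy by 4.0 kcal/mol.

The difference, the isopropoxy member's reaction energy less the isopropyl member's, is itself a reaction energy: that of a formal exchange, the isopropoxy member's reaction run forwards and the isopropyl member's run backwards.

Between electronic energy and free energy the shifts in reaction energy are -14.2 kcal/mol for the isopropyl member, -13.6 kcal/mol for the isopropoxy member; the difference was -4.6 kcal/mol and becomes -4.0 kcal/mol: a change of 0.6 kcal/mol.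

From 253 reactions of this class 315 pairs were formed and counted: a pair's difference changes by a median of 0.4 kcal/mol, against 14.8 kcal/mol for a reaction energy alone, both as sizes; in eight pairs out of ten the change is 0.8 kcal/mol or less; for the 240 pairs that can be ranked in electronic energy, the ranking in free energy is the same in 216, reversed in none and too close to call in 24; this pair was itself counted.

In the case of one more pair from this class, take the difference as it stands in electronic energy and use that value in free energy: eight pairs out of ten stay within 0.8 kcal/mol; the ranking is kept in 216 of 240 ranked pairs; for a single reaction energy the median shift is 14.8 kcal/mol, two times the difference's 0.4 kcal/mol or more; whether the harmonic treatment is right in itself, these counts do not say.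

For this pair the rule is off by 0.6 kcal/mol, a miss within the 0.8 kcal/mol that covers eight pairs in ten; and the isopropoxy member keeps the lower reaction energy from electronic energy to free energy.

How often such an estimate holds was counted on some computed cases of the class; for further cases it may hold less often.

With the geometries unchanged, a better level, ωB97M-V/def2-TZVP, gives electronic reaction energies of -34.4 kcal/mol for the isopropyl member and -38.3 kcal/mol for the isopropoxy member.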